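Which bonds have to be made and which have to be broken in `O=[C:7]=[CH:9]Br.CCC[CH:4]=[O:8]>>CCC[C@@H:4]1[C@@H:9](Br)[C:7](=O)[O:8]1`? The step drawn here, read from left to right, is a [2+2] cycloaddition of a ketene with a carbonyl compound to a beta-lactone.

Take the two molecules in turn, and keep your eye on the labels. On the left you have bromoketene, `O=[C:7]=[CH:9]Br`. Its backbone is a row of three atoms joined by two double bonds: the unlabelled oxygen, then C7, then C9. C7 carries nothing beyond those two double bonds, while C9 carries a bromine and a hydrogen. The partner is butanal, `CCC[CH:4]=[O:8]`. Its carbonyl group is the double bond C4-O8. C4 carries a hydrogen and an unbranched propyl chain, and O8 has no other neighbour.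

What has to be made? Two bonds. C9-C4 forms between the bromine-bearing carbon of the ketene and the aldehyde carbon. C7-O8 forms between the middle carbon of the ketene and the aldehyde oxygen.

And what has to be broken? No bond is lost outright. C9-C7 drops to a single bond, and C4-O8 drops to a single bond.

What do you get on the right? The product is `CCC[C@H:4]1[O:8][C:7](=O)[C@@H:9]1Br`, and what is new in it is a four-membered ring of C4, C9, C7 and O8. C7 now bears the unlabelled oxygen as the carbonyl group of that ring. C9 bears the bromine and a hydrogen, C4 bears the propyl chain and a hydrogen, and O8 links C4 to C7. C4 and C9 are both stereocentres, each with its configuration as drawn.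

Gas phase, electronic energies, barriers from the separated molecules; the geometries come from B3LYP-D3(BJ)/def2-SVP. Between B3LYP-D3(BJ)/def2-SVP and B3LYP-D3(BJ)/def2-TZVP this step's barrier moves by +2.0 kcal/mol: from 14.5 kcal/mol to 16.5 kcal/mol. In its class, 357 steps computed alike, the same change comes to +3.0 kcal/mol in the median and to between +2.2 kcal/mol and +4.1 kcal/mol in eight of ten: this step lies under the lower end of that span. The barrier at B3LYP-D3(BJ)/def2-SVP with the class's median added came within 1.1 kcal/mol of the barrier at B3LYP-D3(BJ)/def2-TZVP in eight of ten or more of these steps: allow for as much on a next step of the class. For this step too the sum came within the allowance: 17.5 kcal/mol, 1.0 kcal/mol from its barrier at B3LYP-D3(BJ)/def2-TZVP.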